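In `C[Si](C)(C)O[C:3]([CH2:6][O:2][CH:5]=[CH2:7])=[CH2:8]` the reacting atoms make a chain: C7, C5, O2, C6, C3, C8. C7 and C8 are terminal methylene carbons, O2 is an ether oxygen between the vinyl carbon C5 and the methylene C6, and C3 carries the trimethylsilyloxy group. No other substituent sits on the six atoms.

What must happen to reach `C[Si](C)(C)O[C:3](=[CH2:6])[CH2:8][CH2:7][CH:5]=[O:2]`? C7-C8 forms and O2-C6 breaks. C5-O2 rises to a double bond, C6-C3 rises to a double bond, C7-C5 drops to a single bond, and C3-C8 drops to a single bond. At the transition state the reacting atoms form a ring of six atoms in the boat shape.

How high would one put the barrier from the structures alone? The forecaster reasoned that the oxygen substituent on C3 should steady partial positive character on the allyl part while the carbon-oxygen bond stretches, but was probably mistaken, since C3 is the middle carbon of that part and such charge falls mainly on its ends. It expected this supposed steadying to bring the barrier somewhat below that of an unsubstituted allyl vinyl ether. The forecaster thought that the boat should cost extra over a chair through eclipsing across the two changing bonds and through flagpole contacts, though it mistook the end methylenes for the flagpole positions, which in this boat are C3 and C5.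

And the reaction energy? The forecaster argued that a carbon-oxygen single bond and a carbon-carbon pi bond would be traded for a carbon-carbon single bond and a stronger aldehyde pi bond. It expected the silyl enol ether, kept on both sides, to leave that balance unchanged.

A convention is needed now: barriers are counted from the reactant at its lowest located minimum; unless something else is named they are given in electronic energy, in the gas phase, at ωB97M-V/def2-TZVP//B3LYP-D3(BJ)/def2-SVP.

For the boat saddle point the calculation finds a 38.3 kcal/mol barrier in electronic energy above the reactant at its lowest located minimum at ωB97M-V/def2-TZVP//B3LYP-D3(BJ)/def2-SVP in the gas phase. On the height of the climb, the blind forecast of 32.0 kcal/mol for the barrier in electronic energy above the reactant at its lowest located minimum at ωB97M-V/def2-TZVP//B3LYP-D3(BJ)/def2-SVP in the gas phase came out 6.3 kcal/mol too low.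

Between the two sides lies a -20.2 kcal/mol reaction energy in electronic energy between the separate, relaxed molecules of the two sides at ωB97M-V/def2-TZVP//B3LYP-D3(BJ)/def2-SVP in the gas phase. The blind forecast of -19.0 kcal/mol for the reaction energy in electronic energy between the separate, relaxed molecules of the two sides at ωB97M-V/def2-TZVP//B3LYP-D3(BJ)/def2-SVP in the gas phase came out 1.2 kcal/mol too high, which counts as a hit.

From where else can the count start? Taken from the other starting point, the same saddle point has a 37.2 kcal/mol barrier in electronic energy above the minimum at the reactant end of the path at ωB97M-V/def2-TZVP//B3LYP-D3(BJ)/def2-SVP in the gas phase.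

What do other levels give on the same geometries? Side by side, the barrier in electronic energy above the reactant at its lowest located minimum in the gas phase, always with the saddle point and the minima on both sides as optimised at B3LYP-D3(BJ)/def2-SVP, comes to 32.2 kcal/mol at B3LYP-D3(BJ)/def2-SVP, 39.5 kcal/mol at M06-2X/6-31G(d), 39.3 kcal/mol at M06-2X/def2-TZVP, 35.6 kcal/mol at PBE0-D3(BJ)/def2-SVP and 38.3 kcal/mol at ωB97M-V/def2-TZVP. Against the geometry's own level, in electronic energy in the gas phase, the change from B3LYP-D3(BJ)/def2-SVP to PBE0-D3(BJ)/def2-SVP//B3LYP-D3(BJ)/def2-SVP raises the barrier, counted from the reactant at its lowest located minimum, by 3.4 kcal/mol. Likewise, in electronic energy in the gas phase, the change from B3LYP-D3(BJ)/def2-SVP to M06-2X/6-31G(d)//B3LYP-D3(BJ)/def2-SVP raises the barrier, counted from the reactant at its lowest located minimum, by 7.2 kcal/mol. With the other basis set of that functional, in electronic energy in the gas phase, the change from B3LYP-D3(BJ)/def2-SVP to M06-2X/def2-TZVP//B3LYP-D3(BJ)/def2-SVP raises the barrier, counted from the reactant at its lowest located minimum, by 7.1 kcal/mol.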